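`C[C:1]#[N+:3][C-:8](Cl)[C:6](C)=[O:7]>>C[c:1]1[n:3][c:8](Cl)[c:6](C)[o:7]1`

`C[C:1]#[N+:3][C-:8](C)[C:6](C)=[O:7]>>C[c:1]1[n:3][c:8](C)[c:6](C)[o:7]1`

Taken from left to right as drawn, each of the two reactions is a ring closure of a C-acyl nitrile ylide to an oxazole.

The chloro member and the methyl member share one skeleton. On the left-hand side of each stands an open chain: C1 is triple-bonded to N3, which carries a formal positive charge, and N3 is joined to C8, which carries a formal negative charge; C8 is joined to the carbonyl carbon C6 with its oxygen O7. On the right-hand side of each stands a neutral oxazole, a five-membered ring of C1, N3, C8, C6 and O7. The new bond is C1-O7, which closes the ring, and no bond breaks. C6-O7 drops to a single bond, C8-C6 rises to a double bond, and C1-N3, triple on the left-hand side, is a double bond of the ring on the right-hand side. The one group that is changed is the substituent on C8: a chlorine atom in the chloro member, a methyl group in the methyl member. On both sides it sits directly on C8, an atom of the C8-C6 bond.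

Neither kind of energy has structures of its own: structures and harmonic frequencies are those of B3LYP-D3(BJ)/def2-SVP; a difference of 1.0 kcal/mol or less is too close to call; above that, the lower reaction energy is the more negative or less positive one; neither the level nor the medium changes: each number is a reaction energy at B3LYP-D3(BJ)/def2-SVP in the gas phase; for both members the reaction energy is taken between the reactant and the product, each at its lowest located minimum, right-hand side less left-hand side; each free energy is that of ideal gases at 1 atm and 298.15 K. The reaction energies in electronic energy are -42.9 kcal/mol (the chloro member) and -44.0 kcal/mol (the methyl member); the difference comes to 1.1 kcal/mol, and the lower value belongs to the methyl member. The chloro member's reaction energy in free energy amounts to -38.6 kcal/mol, the methyl member's to -39.6 kcal/mol: too close to call, the difference being 1.0 kcal/mol. Run the methyl member's reaction forwards and the chloro member's backwards, on paper: the energy of that exchange is the methyl member's reaction energy less the chloro member's. Between electronic energy and free energy the shifts in reaction energy are +4.3 kcal/mol for the chloro member, +4.4 kcal/mol for the methyl member; the difference reads -1.1 kcal/mol in electronic energy and -1.0 kcal/mol in free energy and so changes by 0.1 kcal/mol. The count for this class covers 40 pairs built from 41 reactions: this change of the kind of energy shifts a reaction energy by 4.3 kcal/mol and the difference within a pair by 0.7 kcal/mol, median sizes; in eight pairs out of ten the difference changes by at most 1.2 kcal/mol; for the 29 pairs that can be ranked in electronic energy, the ranking in free energy is the same in 23, reversed in none and too close to call in 6; this pair was itself counted for the class. For one more pair from the class, the difference in electronic energy is kept as the estimate in free energy, with 1.2 kcal/mol either way covering eight cases out of ten; the ranking is kept in 23 of 29 ranked pairs; for a single reaction energy the median shift is 4.3 kcal/mol: at least twice a difference's 0.7 kcal/mol; the 1.2 kcal/mol reflects how the differences scatter, not how accurate the harmonic treatment is. The rule, applied to this pair, misses by 0.1 kcal/mol, within the 1.2 kcal/mol allowed; in electronic energy the lower reaction energy belongs to the methyl member; in free energy the call is too close.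

How often such an estimate holds was counted on some computed cases of the class; for further cases it may hold less often.

With the geometries unchanged, a better level, ωB97M-V/def2-TZVP, gives electronic reaction energies of -51.3 kcal/mol for the chloro member and -52.3 kcal/mol for the methyl member.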